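Start with what is drawn. In `CC(=O)[C:8]#[N+:9][O-:6]` the carbon C8 carries an acetyl group and is triply bonded to N9, which bears the positive charge; O6 at the other end bears the negative one. In `N#C[C:4]1=[CH:5]CCC1=O` the ring double bond C4-C5 lies in a five-membered ketone ring: C4 carries a cyano group and is joined to the ring carbonyl carbon, while C5 carries a hydrogen and is joined to a methylene group. The product is `CC(=O)[C:8]1=[N:9][O:6][C@@H:5]2CCC(=O)[C@:4]12C#N`. C8-C4 forms and O6-C5 forms, C8-N9 drops to a double bond, and C4-C5 drops to a single bond. At the transition state the reacting atoms form a ring of five atoms.

How high is the climb to that saddle point, and what exactly does the word barrier refer to? A convention comes before any number: energies are given in electronic energy at ωB97M-V/def2-TZVP//B3LYP-D3(BJ)/def2-SVP in the gas phase, unless something else is named, and a barrier is counted from the separated molecules. On those terms the cycloaddition has an 8.8 kcal/mol barrier in electronic energy above the separated molecules at ωB97M-V/def2-TZVP//B3LYP-D3(BJ)/def2-SVP in the gas phase.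

What happens when the kind of energy is changed, one step at a time? Zero-point energy is the vibrational energy that a molecule keeps even at absolute zero. With that term included the calculation finds a 9.9 kcal/mol barrier in electronic energy with zero-point energy above the separated molecules at ωB97M-V/def2-TZVP//B3LYP-D3(BJ)/def2-SVP in the gas phase. The enthalpy version of the same saddle point is a 9.1 kcal/mol barrier in enthalpy above the separated molecules at ωB97M-V/def2-TZVP//B3LYP-D3(BJ)/def2-SVP in the gas phase. Next comes the free energy, and here the computed value is a 24.2 kcal/mol barrier in free energy (harmonic, 1 atm) above the separated molecules at ωB97M-V/def2-TZVP//B3LYP-D3(BJ)/def2-SVP in the gas phase. With the other treatment of the low modes one obtains a 24.4 kcal/mol barrier in free energy (low modes after Grimme, 1 atm) above the separated molecules at ωB97M-V/def2-TZVP//B3LYP-D3(BJ)/def2-SVP in the gas phase. Then the standard state: the harmonic figure becomes a 22.3 kcal/mol barrier in free energy (harmonic, 1 M) above the separated molecules at ωB97M-V/def2-TZVP//B3LYP-D3(BJ)/def2-SVP in the gas phase.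

From where is the count taken, and what does the number become when the starting point is changed? Counted anew, the same saddle point shows a 19.3 kcal/mol barrier in electronic energy above the complex of the two partners at ωB97M-V/def2-TZVP//B3LYP-D3(BJ)/def2-SVP in the gas phase. In free energy the complex as starting point leaves a 22.8 kcal/mol barrier in free energy (harmonic, 1 M) above the complex of the two partners at ωB97M-V/def2-TZVP//B3LYP-D3(BJ)/def2-SVP in the gas phase. How far apart do the two zeros lie at the level of the geometry? There, counted from the complex of the two partners the barrier in electronic energy at B3LYP-D3(BJ)/def2-SVP in the gas phase is 12.5 kcal/mol higher than counted from the separated molecules. One caution: in a basis of this size each partner borrows the other's basis functions once the two are close, which lowers the complex and the transition state by a few kcal/mol against the separated molecules (basis-set superposition).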